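Start with what hangs on the reacting atoms in `Clc1ccc([N:7]=[N+:2]=[N-:6])cc1.C[C:3](C)=[CH2:9]>>C[C:3]1(C)[N:6]=[N:2][N:7](c2ccc(Cl)cc2)[CH2:9]1`. On the azide, N7 is the nitrogen bonded to the aromatic ring, a benzene ring with a chlorine para to N7. N2 is the middle nitrogen of the chain. It carries a formal positive charge and bears no substituent. N6 is the terminal nitrogen, with a formal negative charge and nothing else attached. On the alkene, the two ends are plainly different. C3 carries two methyl groups and no hydrogen. C9 is a methylene end, with two hydrogens and no carbon substituent. The chlorine and the two methyl groups are the only substituents beyond the aromatic ring itself.

The step drawn here, read from left to right, is a 1,3-dipolar cycloaddition of an azide to an alkene.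

Now follow the atoms across the arrow. The three nitrogens N7, N2 and N6 stay in one chain, and the alkene carbons C3 and C9 stay bonded to each other. Two bonds form. N7-C9 joins the nitrogen carrying the aromatic ring to the methylene end, and N6-C3 joins the terminal nitrogen to the carbon with the two methyl groups. These new bonds close a ring of five atoms in the product, and going around it one meets C3, N6, N2, N7 and C9. No bond breaks outright. C9-C3 drops to a single bond, and N7-N2 drops to a single bond as well. N6-N2 is drawn as a double bond on both sides of the arrow. The product as drawn carries no formal charges.

Look at each atom in the product. N7 now has three single bonds, to the aromatic ring, to N2 and to C9. C3 has four neighbours and no hydrogen: its two methyl groups, C9 and N6. C9 keeps its two hydrogens and stands between N7 and C3. N2 still bears no substituent and stands between N6 and N7. The chlorine stays where it was on the aromatic ring. In the transition state, the five reacting atoms N7, N2, N6, C3 and C9 form a ring.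

Energies are electronic, at B3LYP-D3(BJ)/def2-SVP in the gas phase, counted from the complex of the two partners; how far a bond has come means the share made of its change in Wiberg bond order between the path's two ends. 20.7 kcal/mol up to the saddle point, -23.3 kcal/mol from end to end of the path. The saddle point has N7-C9 at 2.18 Å (bond order 0.32) and N6-C3 at 2.14 Å (bond order 0.34). At the saddle point the two forming bonds have come 34% of their way on the mean; its class, 434 steps computed alike, has a median of 35%, with eight of ten from 26% to 39%: this step lies inside that span. Up to a reaction energy of -21.0 kcal/mol, their median, these steps make up the more downhill half, with saddle points at a median of 34%; the other half at 37%: in this class the bonds have come less far at the saddle points of the more downhill steps; this step is of the more downhill half. Beside two other classes computed alike, from the most downhill on, each with its median reaction energy and the median of how far the bonds have come at its saddle points: 233 steps of the kind a 1,3-dipolar cycloaddition of a diazo compound to an alkyne: -44.0 kcal/mol, 27%; this step's own class, 434 steps: -21.0 kcal/mol, 35%; 71 steps of the kind a 1,3-dipolar cycloaddition of nitrous oxide to an alkene: +0.9 kcal/mol, 42%. At the more reliable ωB97M-V/def2-TZVP the median reaction energy for the 1,3-dipolar cycloaddition of nitrous oxide to an alkene would be about -5 kcal/mol in place of +0.9 kcal/mol, so over half of the steps counted for it are downhill, not uphill.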